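On seeing `c1cc[n:3]cc1.CC[CH:8](CC)[Br:5]>>CC[CH:8](CC)[n+:3]1ccccc1.[Br-:5]`, the forecaster thought that the ring nitrogen should attack the carbon that carries the bromine. The drawing itself settles a few things. C8 carries Br5 and two ethyl groups. On the right, N3 bears a formal positive charge and bromide stands alone with a negative one. Two bonds change: N3-C8 forms and C8-Br5 breaks. As drawn, from left to right, this step is a Menshutkin-type alkylation of an azine at nitrogen by an alkyl halide. Partner A is `c1cc[n:3]cc1`, which bears N3, and partner B is `CC[CH:8]([Br:5])CC`, which bears Br5 and C8.

What has to be known about this change? Three things: how hard the climb is, how long the two bonds are at the top, and what the top looks like. The forecaster reasoned that the two ethyl groups on C8 would make the approach harder and raise the barrier. It reasoned that those groups would also make the carbon less eager to accept the nitrogen. The forecaster judged that the ring nitrogen could still approach reasonably well, and that bromide should hold the barrier down. The forecaster expected the carbon-bromine bond to be well stretched at the top. It expected the nitrogen-carbon bond to be fairly short but longer than a normal single bond. The forecaster reasoned that a neutral nucleophile giving charged products should place the transition state late. The forecaster concluded that bond breaking would have gone further than bond formation.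

Each of these claims now needs a number. Energies come first, and their terms need fixing. Unless something else is named, an energy here is an electronic energy at ωB97M-V/def2-TZVP on geometries from B3LYP-D3(BJ)/ma-def2-SVP (with p functions on hydrogen) in a conductor-like polarizable continuum model of acetonitrile, and a barrier is counted from the separated molecules; the geometries were optimised in that medium too. Is the top a true saddle point? The optimised structure has a single imaginary frequency of 287i cm-1. How high is the climb to it? A first computed answer is an 8.8 kcal/mol barrier in electronic energy above the separated molecules at B3LYP-D3(BJ)/ma-def2-SVP (with p functions on hydrogen) in a conductor-like polarizable continuum model of acetonitrile. A second computed answer is a 14.4 kcal/mol barrier in electronic energy above the separated molecules at ωB97M-V/def2-TZVP//B3LYP-D3(BJ)/ma-def2-SVP (with p functions on hydrogen) in a conductor-like polarizable continuum model of acetonitrile. The blind forecast of 24.0 kcal/mol for the barrier in electronic energy above the separated molecules at ωB97M-V/def2-TZVP//B3LYP-D3(BJ)/ma-def2-SVP (with p functions on hydrogen) in a conductor-like polarizable continuum model of acetonitrile came out 9.6 kcal/mol too high. Between the two sides of the drawing stands a -19.3 kcal/mol reaction energy in electronic energy between the separate, relaxed molecules of the two sides at ωB97M-V/def2-TZVP//B3LYP-D3(BJ)/ma-def2-SVP (with p functions on hydrogen) in a conductor-like polarizable continuum model of acetonitrile.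

What does each partner pay to reach the geometry of the top? The electronic distortion energy of partner A at B3LYP-D3(BJ)/ma-def2-SVP (with p functions on hydrogen) in a conductor-like polarizable continuum model of acetonitrile, 0.1 kcal/mol, is smaller than that of partner B, 17.2 kcal/mol. Against that, the calculation places an electronic interaction energy of -8.6 kcal/mol between the two distorted partners at the transition state at B3LYP-D3(BJ)/ma-def2-SVP (with p functions on hydrogen) in a conductor-like polarizable continuum model of acetonitrile. And which pair of frontier orbitals lies closest? The gap from the HOMO of partner B to the LUMO of partner A at B3LYP-D3(BJ)/ma-def2-SVP (with p functions on hydrogen), 6.5 eV, is smaller than the gap from the HOMO of partner A to the LUMO of partner B at B3LYP-D3(BJ)/ma-def2-SVP (with p functions on hydrogen), 6.9 eV.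

Now the bond that must break. The computed path runs from a C8-Br5 distance of 2.03 Å at the reactant end of the path to a C8-Br5 distance of 2.62 Å at the transition state. The forecast of 2.45 Å for C8-Br5 came out 0.17 Å too short. And the bond that must form? The optimised saddle point has an N3-C8 distance of 2.41 Å. The forecast of 2.10 Å for N3-C8 came out 0.31 Å too short. The path ends with an N3-C8 distance of 1.50 Å at the product end of the path.

Do the bonds change in a single passage or in separate stages? Along the path the bonds change in one stage. What moves in the passage over the top? Of the stretching of the two forming and breaking bonds in the imaginary mode, N3-C8 makes up 51%.

One question remains, and lengths alone leave it open. Bond orders are Wiberg bond orders in the IAO basis and charges are IAO charges, at B3LYP-D3(BJ)/ma-def2-SVP (with p functions on hydrogen). How far has each bond come at the saddle point? The computed structure carries a bond order of 0.19 for N3-C8 at the transition state and a bond order of 0.41 for C8-Br5. N3-C8 has made 21% of its change in bond order. C8-Br5 has made 55% of its change in bond order. On average the two forming and breaking bonds stand at 38% of their change in bond order. The blind forecast that the transition state would be late does not hold: this is an early transition state.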